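Here is the step as drawn: `c1ccc(CC[CH:2]N2CCC[C@H]2C(N[C@@H](C)C(N)=O)=O)cc1.C([CH:8]=[CH2:4])#N>>O=C([C@@H]1CCCN1[C@@H:2]([CH2:4][CH:8]C#N)CCc1ccccc1)N[C@@H](C)C(=O)N`. C2-C4 forms. C4-C8 becomes a single bond. No bond breaks. The drawing shows an addition of a carbon radical to an alkene bearing an acceptor group.

Now I look at the neighbours of the reacting atoms. In the substrate, C2 is the radical carbon. It carries one hydrogen, a chain ending in a phenyl ring, and a ring nitrogen. That nitrogen belongs to a five-membered ring, and the ring also bears an amide group. In the acrylonitrile, C8 bears the cyano group and C4 is the methylene end. In the product, C2 is bonded to C4, and the radical carbon is C8, right beside the cyano group.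

I have the structures. Now I ask how long C2-C4 is at the transition state, how much C4-C8 has stretched there, and how high the climb is.

I begin with the alkene. The acrylonitrile shows C4-C8 measuring 1.33 Å at the path's start.

Next, the saddle point. How far apart are C2 and C4 there? I find C2-C4 measuring 2.31 Å at the transition state, along with a C4-C8 distance of 1.36 Å in the transition state.

And in the product? I read C2-C4 measuring 1.53 Å at the product end, together with C4-C8 measuring 1.49 Å at the product end of the path.

Now I need energies. For these, numbers mean gas-phase free energy (low modes after Grimme, at 298 K and 1 atm), counted from the partners' complex. Behind both geometries and energies stands OrbMol v2, a neural network potential.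

How high is the climb? I get a 5.1 kcal/mol barrier. One arrangement and conformer of the partners was followed, and a lower one is not ruled out.

Where does the step finish? I close with a reaction energy that comes to -16.6 kcal/mol between the two end minima. The potential approximates ωB97M-V/def2-TZVPD.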